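`CO[C:8](=[O:3])[N-:5][N+:2]#[C:1]C1CC1`

One bond has to be made, C1-O3, and the drawing shows none that has to be broken. Here is the step on the board: `CO[C:8](=[O:3])[N-:5][N+:2]#[C:1]C1CC1>>CO[c:8]1[o:3][c:1](C2CC2)[n:2][n:5]1`. As drawn, from left to right, this step is a ring closure of an N-acyl nitrile imine to a 1,3,4-oxadiazole. The ring closes through the carbonyl oxygen of the alkoxycarbonyl group on nitrogen, not through that group's alkoxy oxygen.

We stay with the drawing for a while and read the left side atom by atom. C1 carries the cyclopropyl ring and stands triple-bonded to N2. N2 holds a formal plus charge and is joined to N5, which holds a formal minus charge. N5 is joined to C8. C8 carries the methoxy group and is double-bonded to O3. The two formal charges cancel, so the reactant as a whole is neutral. That gives us a chain running from C1 through N2, N5 and C8 to O3. The new link joins the two ends of this chain, so a ring closes.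

Now the right side. The drawn product holds a five-membered ring. Its members are C1, N2, N5, C8 and O3, with the cyclopropyl ring on C1 and the methoxy group on C8. C1-N2, N5-C8 and C8-O3 are drawn there as ring bonds, and we keep them in view.

With the structures on the board, we can walk the path from the reactant end to the product end. The setting, unless another is named: electronic energy, B3LYP-D3(BJ)/def2-SVP, the gas phase, with a barrier measured from the minimum at the reactant end of the path. The charges are IAO charges and the bond orders are of Wiberg's kind, in the IAO basis. The path runs in one stage.

The atoms to look at are C1 and O3. At 24% of the stretch of the path in which the bonds change, the electronic energy at B3LYP-D3(BJ)/def2-SVP in the gas phase is 7.8 kcal/mol above the minimum at the reactant end of the path, with C1-O3 at 2.30 Å (bond order 0.18).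

Where does the transition state lie? The transition state lies at 32% of the stretch of the path in which the bonds change. How high does it stand? In the calculation, the climb comes out as a barrier of 8.0 kcal/mol at B3LYP-D3(BJ)/def2-SVP in the gas phase, in electronic energy, above the minimum at the reactant end of the path. Beside it stands a barrier of 5.6 kcal/mol at ωB97M-V/def2-TZVP//B3LYP-D3(BJ)/def2-SVP in the gas phase, in electronic energy, above the minimum at the reactant end of the path. How far has the bond change come at that point? Judged by how far the bond change has come at the transition state, 19% (under 40% early, over 60% late), the transition state is early; the per cent of the stretch says where it lies on the way, which is another measure.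

We turn again to C1 and O3. At 51% of the stretch of the path in which the bonds change, the electronic energy at B3LYP-D3(BJ)/def2-SVP in the gas phase is 6.3 kcal/mol above the minimum at the reactant end of the path, with C1-O3 at 2.00 Å (bond order 0.41).

At 51% of that stretch the path is not yet at its end: the energy there lies 29.9 kcal/mol above the minimum at the product end of the path. For the whole step, the calculation gives a reaction energy of -23.6 kcal/mol at B3LYP-D3(BJ)/def2-SVP in the gas phase, in electronic energy, between the minima at the two ends of the path. B3LYP-D3(BJ)/def2-SVP puts this step's reaction energy too high: on the same geometries ωB97M-V/def2-TZVP gives -31.9 kcal/mol.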